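What sits on the reacting atoms can be read straight from the drawing: `[CH:6]#[N+:7][O-:9].CC/[CH:8]=[CH:2]/C=O>>CC[C@@H:8]1[CH:6]=[N:7][O:9][C@H:2]1C=O`. The step drawn here, read from left to right, is a 1,3-dipolar cycloaddition of a nitrile oxide to an alkene.

Take the nitrile oxide `[CH:6]#[N+:7][O-:9]` to start with. It is a chain of three heavy atoms. C6 bears one hydrogen and no carbon group, N7 sits in the middle with a formal positive charge, and O9 stands at the end with a formal negative charge. There is nothing else on this partner to keep track of.

The alkene `CC/[CH:8]=[CH:2]/C=O` has a chain of five carbons, with the carbon-carbon double bond between C8 and C2. C8 bears one hydrogen and an ethyl group, so the methylene of that ethyl group lies right next to a reacting carbon. C2 bears one hydrogen and the aldehyde group, so the carbonyl carbon lies right next to the other reacting carbon. As drawn, the ethyl group and the aldehyde group stand on opposite sides of the double bond.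

Now the bookkeeping of the step. Two new bonds appear. C6-C8 forms, joining the end carbon of the nitrile oxide to the alkene carbon that carries the ethyl group. O9-C2 forms, joining the oxygen to the alkene carbon that carries the aldehyde group. C6-N7 drops to a double bond, and C8-C2 drops to a single bond. No bond is drawn as breaking, and every atom of both partners ends up in the one product. The ethyl group and the aldehyde group come through as drawn, with the carbonyl intact.

The product `CC[C@@H:8]1[CH:6]=[N:7][O:9][C@H:2]1C=O` holds a ring of five atoms: C8, C6, N7, O9 and C2, in that order round the ring. The formal charges are gone from the drawing. The aldehyde group now stands on C2, next to the ring oxygen, and the ethyl group stands on C8, next to C6. Both C8 and C2 are drawn as stereocentres.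

At the saddle point, the reacting atoms form a ring of five atoms.

Energies are electronic, at B3LYP-D3(BJ)/def2-SVP in the gas phase, counted from the complex of the two partners; how far a bond has come means the share made of its change in Wiberg bond order between the path's two ends. 12.8 kcal/mol up to the saddle point, -33.3 kcal/mol from end to end of the path. At the saddle point C6-C8 measures 2.12 Å (bond order 0.34) and O9-C2 measures 2.47 Å (bond order 0.17). 26%: so far, on the mean, the two forming bonds have come at the saddle point; over 1,461 steps of the class, computed alike, the median is 26%, and the middle eight tenths run from 21% to 31%: this step lies inside that span. Of these steps the half with a reaction energy of -34.6 kcal/mol or under has its saddle points at a median of 24%, the other half at 29%: in this class the bonds have come less far at the saddle points of the more downhill steps; this step is of the less downhill half. Beside two other classes computed alike, from the most downhill on, each with its median reaction energy and the median of how far the bonds have come at its saddle points: this step's own class, 1,461 steps: -34.6 kcal/mol, 26%; 614 steps of the kind a hetero-Diels-Alder reaction of a diene with a heterodienophile: -15.4 kcal/mol, 43%; 128 steps of the kind a loss of dihydrogen from a five-membered ring (a 1,4-elimination across the ring): +10.1 kcal/mol, 47%. For steps of this kind the more reliable ωB97M-V/def2-TZVP puts the reaction energy about 10 kcal/mol lower than B3LYP-D3(BJ)/def2-SVP does, which would make it about -43 kcal/mol for this step. At ωB97M-V/def2-TZVP the median reaction energy for this step's class would be about -45 kcal/mol in place of -34.6 kcal/mol.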